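Let us begin at the board with what was on view. The forecaster could see the structures, the bonds that change, the level and the medium; it could see no number of the calculation.

We draw the step: `c1c(c([nH]c(=O)[nH]1)=O)NC(C[N:5](CCC[CH2:6][Br:8])CCNC(=O)OC(C)(C)C)=O>>C(C[N+:5]1([CH2:6]CCC1)CCNC(=O)OC(C)(C)C)(=O)Nc1c[nH]c(=O)[nH]c1=O.[Br-:8]`. In kind, the step is a displacement of bromide by an amine of the same chain, which closes a ring. Look at N5 in the reactant. It carries three arms: a two-carbon chain that ends at a carbamate nitrogen, an acetamide arm, and a four-carbon chain that ends at C6, the carbon bearing Br8. N5-C6 forms and C6-Br8 breaks. The product holds a five-membered ring with a formal positive charge on its nitrogen, and bromide stands apart as an anion.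

Now the reasoning from the structures alone. The forecaster expected a costly step, with nothing around the molecule to stabilise the developing charges. The forecaster thought the closure to a five-membered ring should be undemanding. It reasoned that the flexible arms could curl toward the departing bromide and shield its growing negative charge with their nitrogen-hydrogen groups. It expected the acetamide arm to make N5 less nucleophilic, and it expected the reactant to enjoy contacts of its own that would offset part of the gain. On balance it expected a barrier below that of an unassisted reaction. For the transition state, it expected C6-Br8 to be strongly stretched and N5-C6 to remain clearly longer than a finished bond. The forecaster reasoned that the ring constraint should keep N5-C6 slightly less advanced than in an unassisted case.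

Now we turn to the calculation. OrbMol v2 (a neural network potential) supplied the geometries and energies. For all that comes next, numbers mean gas-phase electronic energy, measured from the reactant-side minimum, if nothing else is said.

How high is the climb? The calculation arrives at a barrier of 30.4 kcal/mol. The blind guess of 21.0 kcal/mol for the barrier was 9.4 kcal/mol too low. Beside it we write a 12.8 kcal/mol reaction energy, from start to end of the path, where the products remain together as an ion pair. The barrier belongs to one initial conformer.

We turn to the saddle point itself. For how far the bonds have come, the Wiberg bond orders stem from GFN2-xTB. The optimised structure has N5-C6 with a bond order of 0.35 in the transition structure and C6-Br8 with a bond order of 0.51.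

What of the distances? Take the bond that breaks: we have a C6-Br8 length of 1.95 Å at the path's start and a C6-Br8 distance of 2.56 Å at the saddle point. The forecast of 2.55 Å for C6-Br8 proved 0.01 Å too short. On the forming side, we note N5-C6 measuring 1.53 Å at the product end and an N5-C6 distance of 2.02 Å at the transition state. The forecast of 2.08 Å for N5-C6 was 0.06 Å too long. The potential was built to copy ωB97M-V in def2-TZVPD. The reaction energy is uphill only because nothing solvates the ions in the gas phase: in a polar solvent such a ring closure runs downhill, to the ammonium salt.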